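The bonds that have to be made in `Br[C:9]#[N+:5][O-:7].C[C:1](C(F)F)=[O:4]>>C[C@:1]1(C(F)F)[O:7][N:5]=[C:9](Br)[O:4]1` are C9-O4 and O7-C1. The step drawn here, read from left to right, is a 1,3-dipolar cycloaddition of a nitrile oxide to a carbonyl group. O4-C1, the carbonyl bond of the ketone `CC(=O)C(F)F`, drops to a single bond. C9-N5 is drawn triple in the nitrile oxide `[O-][N+]#CBr` and double in the ring of `C[C@]1(C(F)F)ON=C(Br)O1`.

Read the partners atom by atom. In the nitrile oxide the chain runs from the bromine through C9 and N5 to O7, with the formal positive charge on N5 and the formal negative charge on O7. In the ketone, C1 carries a methyl group, a difluoromethyl group and O4. C1 has three neighbours on the left of the arrow and four on the right, where O7 has joined them. C9 takes on O4 as a new neighbour and keeps its bromine. On the right of the arrow, O4 is bound to both C1 and C9, and O7 to both N5 and C1, so each oxygen sits in the ring between two neighbours. The ring has five atoms: C1, O7, N5, C9 and O4, in that sequence around it. Of the atoms outside the ring, the methyl group and the difluoromethyl group stay on C1, and the bromine stays on C9.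

Along the path, unless the sentence names something else, read every energy as electronic energy at B3LYP-D3(BJ)/def2-SVP in the gas phase and every barrier as measured from the complex of the two partners. Bond orders are Wiberg bond orders in the IAO basis.

Two pairs of atoms carry the account from here on: C9 with O4, and O7 with C1. The point at 25% of the stretch of the path in which the bonds change has an electronic energy at B3LYP-D3(BJ)/def2-SVP in the gas phase of 13.0 kcal/mol above the complex of the two partners, with 2.14 Å for C9-O4 (bond order 0.15), 2.23 Å for O7-C1 (0.18).

Where does the transition state lie? The transition state is reached at 38% of the stretch of the path in which the bonds change. How high does it stand? The calculation finds a barrier that comes to 14.5 kcal/mol above the complex of the two partners, in electronic energy at B3LYP-D3(BJ)/def2-SVP in the gas phase. Beside that value stands a barrier that comes to 15.3 kcal/mol above the complex of the two partners, in electronic energy at ωB97M-V/def2-TZVP//B3LYP-D3(BJ)/def2-SVP in the gas phase. How far have the two forming bonds come there? The two forming bonds have made 28% of their change in bond order at the transition state, on average: by that measure (under 40% early, over 60% late) it is early; where it lies on the way, in per cent of the stretch, is another measure. Along the path the bonds change in one stage.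

Then look again at C9 with O4 and at O7 with C1. The point at 96% of the stretch of the path in which the bonds change has an electronic energy at B3LYP-D3(BJ)/def2-SVP in the gas phase of 22.5 kcal/mol below the complex of the two partners, with 1.40 Å for C9-O4 (bond order 1.00), 1.56 Å for O7-C1 (0.85).

The path goes on beyond the point at 96% of that stretch: the energy there is still 8.6 kcal/mol above the minimum at the product end of the path. The calculation gives a reaction energy of -31.1 kcal/mol between the minima at the two ends of the path, in electronic energy at B3LYP-D3(BJ)/def2-SVP in the gas phase. This step's reaction energy is better taken from ωB97M-V/def2-TZVP, which on the same geometries gives -40.4 kcal/mol.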